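`C[Si:2](C)(C)[C:3](CC#N)=[O:9]`

Si2-O9 and Si2-C3 are the two bonds at stake in `C[Si:2](C)(C)[C:3](CC#N)=[O:9]>>C[Si:2](C)(C)[O:9][C:3]CC#N`. The step drawn here, read from left to right, is a 1,2-shift of silicon from carbon to oxygen in an acylsilane. The reactant on the left is an open-chain molecule in which C3 is a carbonyl carbon, doubly bonded to O9 and singly bonded to Si2. On the left O9 is a terminal oxygen with a single neighbour, C3. Three methyl groups stand on Si2. The remaining substituent on C3 is a cyanomethyl group, a methylene carbon carrying the cyano group. The product on the right is an open-chain siloxycarbene, a neutral isomer of the reactant: as drawn, its C3 has two bonds and no hydrogen and bears no formal charge. Si2-C3 is lost, and C3-O9 drops to a single bond. Si2-O9 is the new bond, and O9 bridges Si2 and C3. The class is one in which one molecule becomes another; the level is B3LYP-D3(BJ)/def2-SVP in the gas phase, for geometries and harmonic frequencies too; for both reaction energies the reactant side's energy is taken off the product side's: a difference between the reactant and the product, each at its lowest located minimum; free energies are for ideal gases at 298.15 K, each species at 1 atm. This step's reaction energy: 30.9 kcal/mol in electronic energy, 29.5 kcal/mol in free energy; the correction is -1.4 kcal/mol. -0.4 kcal/mol is the entropy term by itself: with the count of molecules unchanged, translation carries over and rotation nearly so; the rest of the correction, -1.0 kcal/mol, is zero-point energy and thermal enthalpy. Across all classes, over 14,077 computed steps in which one molecule becomes another (none larger than 26 non-hydrogen atoms), around a median of 0.0 kcal/mol, four in five of the corrections lie from -1.7 kcal/mol to +2.8 kcal/mol; for a step whose class is not counted, that gives: the electronic reaction energy as it stands, margin 2.8 kcal/mol. Counting this class alone, 105 steps give a median correction of -0.8 kcal/mol, four in five between -1.5 kcal/mol and -0.1 kcal/mol; this step's own correction lies inside that range. On a further step of the class the estimate of the reaction energy in free energy is its electronic reaction energy less 0.8 kcal/mol, give or take 0.7 kcal/mol (how far that range reaches from its median); the two margins come from how far the corrections scatter; the error of the level itself is in neither. On this step the coarser rule adds nothing: 30.9 kcal/mol against 29.5 kcal/mol computed, 1.4 kcal/mol apart, inside the coarser rule's margin of 2.8 kcal/mol. By the class's median, 30.9 kcal/mol less 0.8 kcal/mol, the estimate for this step is 30.1 kcal/mol: a gap of 0.6 kcal/mol to the computed 29.5 kcal/mol, inside the class's margin of 0.7 kcal/mol; of the two the class's rule lands nearer.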